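`COC(=O)[C:1](/[CH:4]=[N:8]/c1cc(F)cc(F)c1)=[N+:7]=[N-:5]`

The diazo carbon C1 carries the ester group and is bonded to C4, the carbon of the imine. N8, the imine nitrogen, bears the difluorophenyl ring with its two fluorine atoms. The diazo unit runs from C1 through N7 to the terminal nitrogen N5, which has a formal negative charge, while N7 has a formal positive one. The step is drawn as `COC(=O)[C:1](/[CH:4]=[N:8]/c1cc(F)cc(F)c1)=[N+:7]=[N-:5]>>COC(=O)[c:1]1[cH:4][n:8](-c2cc(F)cc(F)c2)[n:5][n:7]1`. As drawn, from left to right, this step is a ring closure of an alpha-diazoimine to a 1,2,3-triazole. The product ring has five atoms. The ester group stays on C1 in the product, and the difluorophenyl ring stays on N8. The bond that forms is N8-N5, and it joins the two ends of the open chain.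

The forecaster reasoned that the closure should be easy because the chain held the two ends close together. The ester group was thought to make the diazo compound less eager to react and to push the barrier up. The forecaster argued that the difluorophenyl group would make the lone pair on N8 a weaker nucleophile toward N5, which should also raise the barrier. The forecaster assumed that rotation into the closing geometry would add a conformational cost. The forecaster judged that the two nitrogens would remain well apart at the transition state, since the closure should be strongly exothermic.

How far apart are the two nitrogens at the saddle point? The optimised structure has N8-N5 at 2.22 Å at the transition state, and the path ends with N8-N5 at 1.37 Å at the product end of the path. The blind forecast of 2.05 Å for N8-N5 at the transition state was 0.17 Å too short. By bond order is meant the Wiberg bond order in the IAO basis, by charge the IAO charge, at B3LYP-D3(BJ)/def2-SVP. At the transition state the calculation finds an N8-N5 bond order of 0.33 at the transition state, and N8-N5 has covered 24% of the way to its product bond order. Elsewhere in the closing ring the same structure has a C4-C1 bond order of 1.19, an N8-C4 bond order of 1.67 and an N7-N5 bond order of 2.25. The saddle point is early, and the path has a single stage.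

How high is the climb to this point? What follows is electronic energy at ωB97M-V/def2-TZVP on geometries from B3LYP-D3(BJ)/def2-SVP in the gas phase wherever nothing else is named, with each barrier counted from the reactant at its lowest located minimum. The closure costs a 10.3 kcal/mol barrier in electronic energy above the reactant at its lowest located minimum at ωB97M-V/def2-TZVP//B3LYP-D3(BJ)/def2-SVP in the gas phase. The blind forecast of 12.0 kcal/mol for the barrier in electronic energy above the reactant at its lowest located minimum at ωB97M-V/def2-TZVP//B3LYP-D3(BJ)/def2-SVP in the gas phase was 1.7 kcal/mol too high, which counts as a hit. The step ends with a -16.8 kcal/mol reaction energy in electronic energy between the separate, relaxed molecules of the two sides at ωB97M-V/def2-TZVP//B3LYP-D3(BJ)/def2-SVP in the gas phase.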